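`[BH3-:7][NH3+:9].C/[N:4]=[CH:1]/CC(F)(F)F`

Start with what you can read off the structures as drawn. On the imine, N4 carries a methyl group, and C1 carries one hydrogen and a methylene that leads on to the trifluoromethyl group. On the other partner B7 and N9 are joined and bear formal charges, with H7 on B7 and H9 on N9. The reaction as drawn is `[BH3-:7][NH3+:9].C/[N:4]=[CH:1]/CC(F)(F)F>>[BH2:7][NH2:9].C[NH:4][CH2:1]CC(F)(F)F`. As drawn, from left to right, this step is a transfer of two hydrogens from an amine borane to an imine.

Which bonds change? B7-H7 breaks, H7-C1 forms, H9-N9 breaks, H9-N4 forms, and C1-N4 drops to a single bond.

What would you expect from the structures alone? The forecaster expected both hydrogens to move in one concerted passage through a cyclic arrangement. It reasoned that the boron-hydrogen bond would stretch considerably before the new carbon-hydrogen bond forms. The forecaster thought that drawing the partners into a tight cycle would cost energy too. It expected the trifluoromethyl group to trim the barrier relative to an unactivated imine. The forecaster expected a clearly downhill step overall. It reasoned that two strong new bonds to hydrogen would replace weaker ones. It argued that a boron-nitrogen pi bond would take the place of the imine pi bond and that the formal charges would be relieved.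

So how high is the barrier? Energies are given in electronic energy at ωB97M-V/def2-TZVP//B3LYP-D3(BJ)/def2-SVP in the gas phase and a barrier is counted from the separated molecules, unless something else is named. The calculation arrives at a 13.1 kcal/mol barrier at ωB97M-V/def2-TZVP//B3LYP-D3(BJ)/def2-SVP in the gas phase, in electronic energy, above the separated molecules. The blind forecast of 22.0 kcal/mol for the barrier in electronic energy above the separated molecules at ωB97M-V/def2-TZVP//B3LYP-D3(BJ)/def2-SVP in the gas phase came out 8.9 kcal/mol too high.

Yet one saddle point can be quoted in several ways, so walk through the kinds of energy. What is zero-point energy? It is the vibrational energy that a molecule keeps even in its lowest level. Include it and you have an 11.8 kcal/mol barrier at ωB97M-V/def2-TZVP//B3LYP-D3(BJ)/def2-SVP in the gas phase, in electronic energy with zero-point energy, above the separated molecules. Enthalpy brings a 10.9 kcal/mol barrier at ωB97M-V/def2-TZVP//B3LYP-D3(BJ)/def2-SVP in the gas phase, in enthalpy, above the separated molecules. Turn to free energy and you meet a 22.9 kcal/mol barrier at ωB97M-V/def2-TZVP//B3LYP-D3(BJ)/def2-SVP in the gas phase, in free energy (harmonic, 1 atm), above the separated molecules. What about the low modes? Their treatment gives a 23.4 kcal/mol barrier at ωB97M-V/def2-TZVP//B3LYP-D3(BJ)/def2-SVP in the gas phase, in free energy (low modes after Grimme, 1 atm), above the separated molecules. And the standard state? Changing it gives a 21.5 kcal/mol barrier at ωB97M-V/def2-TZVP//B3LYP-D3(BJ)/def2-SVP in the gas phase, in free energy (low modes after Grimme, 1 M), above the separated molecules. The harmonic counterpart is a 21.0 kcal/mol barrier at ωB97M-V/def2-TZVP//B3LYP-D3(BJ)/def2-SVP in the gas phase, in free energy (harmonic, 1 M), above the separated molecules.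

Now, from where do you count? The calculation also reports a 23.1 kcal/mol barrier at ωB97M-V/def2-TZVP//B3LYP-D3(BJ)/def2-SVP in the gas phase, in electronic energy, above the complex of the two partners. The same saddle point then shows a 21.6 kcal/mol barrier at ωB97M-V/def2-TZVP//B3LYP-D3(BJ)/def2-SVP in the gas phase, in free energy (low modes after Grimme, 1 atm), above the complex of the two partners.

Where does the step lead? The separated molecules show a reaction energy of -29.0 kcal/mol at ωB97M-V/def2-TZVP//B3LYP-D3(BJ)/def2-SVP in the gas phase, in electronic energy, between the separate, relaxed molecules of the two sides. The path shows a reaction energy of -23.9 kcal/mol at ωB97M-V/def2-TZVP//B3LYP-D3(BJ)/def2-SVP in the gas phase, in electronic energy, between the minima at the two ends of the path. The blind forecast of -20.0 kcal/mol for the reaction energy in electronic energy between the separate, relaxed molecules of the two sides at ωB97M-V/def2-TZVP//B3LYP-D3(BJ)/def2-SVP in the gas phase came out 9.0 kcal/mol too high.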